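`COc1ccc(Cc2n[nH][c:2]([C:6]([NH:3][c:7]3cccc(OC)c3OC)=[O:5])[cH:4]2)cc1`

You asked what moves in this amide, and the answer is the C6-N3 link, which joins the carbonyl carbon to the amide nitrogen. Here is the whole molecule: `COc1ccc(Cc2n[nH][c:2]([C:6]([NH:3][c:7]3cccc(OC)c3OC)=[O:5])[cH:4]2)cc1`. What happens here is a turn around the bond from carbon to nitrogen in an N-aryl amide. On one side, C6 carries O5 and is bonded to C2 of a pyrazole ring, and that ring bears a methoxybenzyl group at its far end. On the other side, N3 carries H3 and C7, and C7 belongs to a benzene ring with two neighbouring methoxy groups, one of them on the ring carbon beside C7.

The drawing leaves several things open. Which atom faces O5 at each end? How long does the moving bond become at the top? Does N3 stay in one plane? Do the neighbouring bonds stay still? What does the passage cost?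

A neural network potential named OrbMol v2 gave energies and structures. Before the turn C7 stands on the side of O5, and after the turn H3 does. Read the torsions next, with O5 as the reference atom. The torsion angle O5-C6-N3-H3 is about 165° before the turn, 66° at the transition state and about 15° after the turn. Before the turn the torsion O5-C6-N3-C7 is about 0°, at the transition state -58°, after the turn about -160°. At the transition state C7 and H3 straddle the carbonyl plane and lean toward O5. Now look at the atoms around the two ends of the moving bond. At the transition state C6-N3 is 1.45 Å; it is 1.37 Å before the turn and 1.37 Å after the turn. The angle sum at N3 goes from 359° before the turn to about 335° at the saddle point and to 360° after the turn. C6-O5 goes from 1.21 Å before the turn to 1.20 Å at the saddle and to 1.21 Å after the turn. C6-C2 moves from 1.49 Å through 1.46 Å at the saddle to 1.48 Å. The pyrazole side takes part too. The group joined through C2-C6 turns as well: the tilt about C2-C6, counted from flat, goes from about 25° before the turn to about 0° in the transition state and to about 40° after the turn. On the benzene side, N3-C7 turns as well on the way. OrbMol v2 mimics ωB97M-V/def2-TZVPD. With the shapes in hand, we can turn to the energy profile. Energies are gas-phase electronic energy, measured from the starting minimum. The passage from the first minimum takes a 10.8 kcal/mol barrier. The path began from a single starting conformer. The second minimum sits 3.0 kcal/mol above the first. Add 7.8 kcal/mol for the reverse step, and both sides of the profile are in place. Only one of the two paths over the top was computed.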